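Question: in the step `CCC[C:4]#[N+:6][S-:8].C[C:5]#[C:2]C(F)F>>CCC[c:4]1[n:6][s:8][c:5](C)[c:2]1C(F)F`, how high is the barrier, how long are the forming bonds C4-C2 and S8-C5 at the transition state, and where along the path does that transition state lie?

The forecaster thought that the chain of C4, N6 and S8 should be a reactive dipole because its sulfur end should be a diffuse, high-lying one while its carbon end should be electrophilic. As drawn, from left to right, this step is a 1,3-dipolar cycloaddition of a nitrile sulfide to an alkyne. Partner A is `CCC[C:4]#[N+:6][S-:8]`, which bears C4, N6 and S8, and partner B is `C[C:5]#[C:2]C(F)F`, which bears C2 and C5.

The structures can be read directly. C4 carries the propyl chain, C2 carries the difluoromethyl group and C5 carries the methyl group. Two bonds form, C4-C2 and S8-C5. The product is drawn with a five-membered ring.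

The forecaster reasoned that both frontier-orbital combinations should engage at once. It expected that engagement to ease the passage over the barrier, and it put a number on that barrier from the structures alone. The forecaster expected C4-C2 to be considerably the shorter contact at the transition state, because carbon-carbon bonding should be shorter and stiffer than carbon-sulfur bonding. It also reasoned that the sulfur end should bond through a large, soft atom and should therefore stay at the greater distance. The forecaster argued that the step should be strongly exothermic because two pi bonds would become two sigma bonds and a new ring would be created. It concluded that the transition state should lie early, with both forming bonds long and the alkyne only slightly bent.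

Now the calculation. Energies are given in electronic energy at ωB97M-V/def2-TZVP//B3LYP-D3(BJ)/def2-SVP in the gas phase, unless something else is named, and a barrier is counted from the complex of the two partners.

How high is the climb? The calculation gives a barrier in electronic energy above the complex of the two partners at ωB97M-V/def2-TZVP//B3LYP-D3(BJ)/def2-SVP in the gas phase that comes to 16.0 kcal/mol. The blind forecast of 13.0 kcal/mol for the barrier in electronic energy above the complex of the two partners at ωB97M-V/def2-TZVP//B3LYP-D3(BJ)/def2-SVP in the gas phase lies 3.0 kcal/mol under the calculated value. The whole step comes with a reaction energy in electronic energy between the minima at the two ends of the path at ωB97M-V/def2-TZVP//B3LYP-D3(BJ)/def2-SVP in the gas phase that comes to -78.1 kcal/mol.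

What does the structure at the top of the climb look like? It has a single imaginary frequency of 331i cm-1, and along the path the bonds change in one stage. The carbon end of the new ring shows a C4-C2 distance of 2.35 Å at the transition state. The forecast of 2.20 Å for C4-C2 is 0.15 Å shorter than the calculated value and counts as a hit. At the sulfur end, the optimised structure has an S8-C5 distance of 2.71 Å. The forecast of 2.55 Å for S8-C5 is 0.16 Å shorter than the calculated value. The product end of the path brings a C4-C2 distance of 1.45 Å at the product end of the path and an S8-C5 distance of 1.73 Å.

The frontier orbitals come next. The gap from the HOMO of partner B to the LUMO of partner A at B3LYP-D3(BJ)/def2-SVP, 7.6 eV, is larger than the gap from the HOMO of partner A to the LUMO of partner B at B3LYP-D3(BJ)/def2-SVP, 5.9 eV.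

Two further measures describe the structure at the top of the climb. By bond order is meant the Wiberg bond order in the IAO basis, by charge the IAO charge, at B3LYP-D3(BJ)/def2-SVP.

Charge comes first among them. Between the two molecules, partner A has given up 0.09 e of charge at the transition state, and partner B has taken up 0.09 e of charge at the transition state. The sulfur atom starts with -0.16 e on S8 at the reactant end of the path and arrives at 0.00 e on S8 at the transition state.

How far have the bonds come? The two new contacts stand at C4-C2 with a bond order of 0.21 and S8-C5 with a bond order of 0.23. The multiple bonds of the two partners stand at C4-N6 with a bond order of 2.24 and C2-C5 with a bond order of 2.51. C4-C2 has covered 18% of the way to its product bond order, and S8-C5 has covered 19% of the way to its product bond order. S8-C5 and C4-C2 are about equally far along at the transition state. The two forming bonds have made 19% of their change in bond order on average at the transition state. The blind forecast that the transition state would be early holds: the transition state is early.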